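The bonds to be made in `F/[CH:1]=[CH:9]/[CH:5]=[CH2:6].C[C:8](C=O)=[CH2:2]>>C[C@@:8]1(C=O)[C@@H:1](F)[CH:9]=[CH:5][CH2:6][CH2:2]1` are C6-C2 and C1-C8. Beside them, C5-C9 rises to a double bond, and C6-C5, C9-C1 and C2-C8 each drop to a single bond. In the product, C1, C9, C5, C6, C2 and C8 close a six-membered ring, with fluorine on C1 and the methyl and formyl groups on C8. The step drawn here, read from left to right, is a Diels-Alder reaction. The transition state in question is the exo one, its reference group the formyl group.

One saddle point links these structures, and its barrier can be quoted as several numbers. How high is it, in which kind of energy, and counted from where?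

The convention comes first: here the level is ωB97M-V/def2-TZVP//B3LYP-D3(BJ)/def2-SVP in the gas phase, energies are told in electronic energy and a barrier is measured from the separated molecules, save where something else is named. On that footing the calculation finds a barrier of 19.4 kcal/mol in electronic energy above the separated molecules at ωB97M-V/def2-TZVP//B3LYP-D3(BJ)/def2-SVP in the gas phase.

What happens once vibrations enter the count? Zero-point energy is the vibrational energy that a molecule retains in its lowest vibrational state. With that term the saddle point carries a barrier of 21.2 kcal/mol in electronic energy with zero-point energy above the separated molecules at ωB97M-V/def2-TZVP//B3LYP-D3(BJ)/def2-SVP in the gas phase. The next kind of energy gives a barrier of 20.3 kcal/mol in enthalpy above the separated molecules at ωB97M-V/def2-TZVP//B3LYP-D3(BJ)/def2-SVP in the gas phase. Free energy comes next, with a barrier of 34.2 kcal/mol in free energy (harmonic, 1 atm) above the separated molecules at ωB97M-V/def2-TZVP//B3LYP-D3(BJ)/def2-SVP in the gas phase. The treatment of the low modes enters then, giving a barrier of 34.7 kcal/mol in free energy (low modes after Grimme, 1 atm) above the separated molecules at ωB97M-V/def2-TZVP//B3LYP-D3(BJ)/def2-SVP in the gas phase. A change of standard state gives a barrier of 32.3 kcal/mol in free energy (harmonic, 1 M) above the separated molecules at ωB97M-V/def2-TZVP//B3LYP-D3(BJ)/def2-SVP in the gas phase and a barrier of 32.8 kcal/mol in free energy (low modes after Grimme, 1 M) above the separated molecules at ωB97M-V/def2-TZVP//B3LYP-D3(BJ)/def2-SVP in the gas phase.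

From where, then, is the barrier counted? The separated molecules have been the zero so far. The two partners also form a complex, and the count can start there. Taken from that complex, the computed value is a barrier of 18.5 kcal/mol in electronic energy above the complex of the two partners at ωB97M-V/def2-TZVP//B3LYP-D3(BJ)/def2-SVP in the gas phase. Beside it stands a barrier of 21.5 kcal/mol in free energy (low modes after Grimme, 1 M) above the complex of the two partners at ωB97M-V/def2-TZVP//B3LYP-D3(BJ)/def2-SVP in the gas phase.

How far apart do the two zeros lie? Counted from the complex of the two partners the barrier in electronic energy at B3LYP-D3(BJ)/def2-SVP in the gas phase is 1.1 kcal/mol higher than counted from the separated molecules. One caution: in a basis of this size each partner borrows the other's basis functions once the two are close, which lowers the complex and the transition state by a few kcal/mol against the separated molecules (basis-set superposition).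

Where does the step lead? The path has a reaction energy of -35.0 kcal/mol in electronic energy between the minima at the two ends of the path at B3LYP-D3(BJ)/def2-SVP in the gas phase. The calculation finds a reaction energy of -39.1 kcal/mol in electronic energy between the minima at the two ends of the path at ωB97M-V/def2-TZVP//B3LYP-D3(BJ)/def2-SVP in the gas phase.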